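`c1coc(/[CH:7]=[CH:8]/[CH:2]=[CH2:4])c1.O=C[C:6](F)=[CH2:5]`

One group changes, and it sits on C7. In the 2-furyl member the diene is `[CH2:4]=[CH:2]/[CH:8]=[CH:7]/c1ccco1`, with C7 joined to a ring carbon of the 2-furyl group. In the acetoxy member the diene is `[CH2:4]=[CH:2]/[CH:8]=[CH:7]/OC(C)=O`, with C7 joined to the ester oxygen of the acetoxy group. Both dienes meet the same partner, `C=C(F)C=O`. I write one case out in full: `c1coc(/[CH:7]=[CH:8]/[CH:2]=[CH2:4])c1.O=C[C:6](F)=[CH2:5]>>O=C[C@@:6]1(F)[CH2:4][CH:2]=[CH:8][C@H:7](c2ccco2)[CH2:5]1`.

Now I read the bonds. C4-C6 forms. C7-C5 forms. C2-C8 rises to a double bond. C8-C7 drops to a single bond. C4-C2 drops to a single bond. C6-C5 drops to a single bond. The product ring has six atoms. That settles the position: the changed group stands directly on an atom that gains a bond.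

I have three questions. How high is the barrier for each member? Does the bond at C7 come along differently with the new group? What charge sits on C7?

Energies come next. The setting, unless another is named: electronic energy, ωB97M-V/def2-TZVP//B3LYP-D3(BJ)/def2-SVP, the gas phase, with a barrier measured from the separated molecules. For this one swap, from the acetoxy member to the 2-furyl member the barrier in electronic energy above the separated molecules at ωB97M-V/def2-TZVP//B3LYP-D3(BJ)/def2-SVP in the gas phase goes up by 1.7 kcal/mol, from 16.9 kcal/mol to 18.6 kcal/mol.

I turn to the transition states, one member beside the other. Bond orders are Wiberg bond orders in the IAO basis and charges are IAO charges, at B3LYP-D3(BJ)/def2-SVP. The transition state is early in both members.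

I start at the carbon I changed. The bond to ask about is C7-C5. Has it come further than C4-C6? For the acetoxy member, C7-C5 is further along than C4-C6 at the transition state of the acetoxy member.

Next I take the two forming bonds as a pair. How evenly do they change? The synchronicity at the transition state of the 2-furyl member, 0.84, is larger than that at the transition state of the acetoxy member, 0.75.

Then the atom that carries the group. What charge does it hold? Set side by side, the charge on C7 at the transition state of the acetoxy member, 0.08 e, is more positive than that at the transition state of the 2-furyl member, -0.11 e.

I move away from C7, to the other reacting carbons and to the mean progress of the forming bonds. The two members are about the same in the mean share of their change in bond order that the two forming bonds have made, the charge on C4, the charge on C6 and the charge on C5, all at the transition state.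

Where does the step end? Both products hold the new ring. The reaction energy in electronic energy between the separate, relaxed molecules of the two sides at ωB97M-V/def2-TZVP//B3LYP-D3(BJ)/def2-SVP in the gas phase for the 2-furyl member, -43.4 kcal/mol, is higher than that for the acetoxy member, -47.6 kcal/mol.

One more look at the barrier, now at the level of the geometries. The barrier in electronic energy above the separated molecules at B3LYP-D3(BJ)/def2-SVP in the gas phase for the 2-furyl member, 13.4 kcal/mol, is higher than that for the acetoxy member, 10.4 kcal/mol.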